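In `c1ccc(-c2cc[c:8]([N:4]=[N+:5]=[N-:7])[n:2]c2)cc1>>c1ccc(-c2cc[c:8]3[n:4][n:5][n:7][n:2]3c2)cc1` the bond that has to be made is N2-N7, and no bond has to be broken. The step drawn here, read from left to right, is an azide-tetrazole ring closure.

The left-hand molecule is a pyridine ring with two substituents. N2 is its ring nitrogen, bonded to C8 and to one further ring carbon, and it carries no substituent. C8 is the neighbouring ring carbon and bears the azide group. That chain consists of N4, N5 and N7: N4 is bonded to C8, N5 is the central atom and carries a formal positive charge, and N7 is the terminal atom, with a formal negative charge and N5 as its one neighbour. The other substituent, a phenyl group, stands on the ring carbon para to C8.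

The right-hand molecule is a fused bicycle and an isomer of the left-hand one. The new N2-N7 bond closes a five-membered ring of C8, N4, N5, N7 and N2, a tetrazole ring with four nitrogens and one carbon. This ring shares the C8-N2 edge with the six-membered ring. N2 is now a fusion atom with three ring neighbours: C8, N7 and the ring carbon it was already bonded to. N7 has two neighbours, N5 and N2. C8-N4, a single bond on the left, gains double-bond character on the right. The right-hand molecule is drawn with no formal charges.

The two levels differ in how the energy is computed, not in the structures: the geometries are those of B3LYP-D3(BJ)/def2-SVP; the energies are electronic, in the gas phase; by reaction energy is meant the difference between the reactant and the product, each at its lowest located minimum. The reaction energy of this step is 1.5 kcal/mol at B3LYP-D3(BJ)/def2-SVP, -4.4 kcal/mol at ωB97M-V/def2-TZVP: the reaction energy shifts by -5.9 kcal/mol; the reaction energy's sign turns between the two levels. For this class (401 counted steps), the median shift is -5.7 kcal/mol and eight of ten fall between -6.2 kcal/mol and -5.1 kcal/mol; this step, one of those counted, lies inside that span. For a further step in this class, its reaction energy at B3LYP-D3(BJ)/def2-SVP less 5.7 kcal/mol stands for the one at ωB97M-V/def2-TZVP, with a margin of 0.6 kcal/mol, as far as that span reaches from the median; the margin tells how well the one level can stand in for the other in this class, not how accurate either is. For this step the rule yields 1.5 kcal/mol less 5.7 kcal/mol, that is -4.2 kcal/mol, where ωB97M-V/def2-TZVP gives -4.4 kcal/mol; the difference, 0.2 kcal/mol, is inside the margin.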